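`C[Si](C)(C)[C@:3]12[CH:8]=[CH:10][C@H:7]([O:4][C:6]1=O)[C:2](C(F)F)=[CH:1]2`

Look at C3-C6 and C7-O4 in `C[Si](C)(C)[C@:3]12[CH:8]=[CH:10][C@H:7]([O:4][C:6]1=O)[C:2](C(F)F)=[CH:1]2>>C[Si](C)(C)[c:3]1[cH:8][cH:10][cH:7][c:2](C(F)F)[cH:1]1.O=[C:6]=[O:4]`: these two bonds have to break, and no pair of atoms gains a new bond. The step drawn here, read from left to right, is a retro-Diels-Alder loss of carbon dioxide from the bicyclic adduct of a 2-pyrone and an alkyne. What is the reactant, then? It is a bicycle built on a six-membered carbocycle of C3, C8, C10, C7, C2 and C1, spanned from C3 to C7 by a two-atom ester bridge of C6 and O4. You have two bridgeheads to look at. C3 is quaternary: it is joined to C1, C8 and C6 and bears the trimethylsilyl group. C7 bears a hydrogen and is joined to C10, C2 and O4. What does C6 carry? It carries its carbonyl oxygen as well as O4. The carbocycle holds two double bonds, C8-C10 and C1-C2, and C2 bears the difluoromethyl group. Where do the bridge atoms end up? C6, O4 and the carbonyl oxygen form carbon dioxide, `O=[C:6]=[O:4]`, and O4-C6 rises to a double bond. And what is new in the other product, `C[Si](C)(C)[c:3]1[cH:8][cH:10][cH:7][c:2](C(F)F)[cH:1]1`? You now have a benzene ring: C3-C8, C3-C1, C10-C7 and C7-C2 gain double-bond character, C8-C10 and C1-C2 take their place as ring bonds, C3 bears only the trimethylsilyl group outside the ring, and C7 only its hydrogen. Measured from the reactant at its lowest located minimum, the two barriers share one level, B3LYP-D3(BJ)/def2-SVP in the gas phase, which also gave geometries and harmonic frequencies; in this class one molecule passes through the saddle point. Zero-point energy is what a molecule's vibrations keep at absolute zero; a barrier takes in its change from starting point to saddle point. A correction of -1.7 kcal/mol leads from this step's barrier of 14.3 kcal/mol in electronic energy to 12.6 kcal/mol with zero-point energy. -1.7 kcal/mol is the median correction over 356 of the class's steps, and -1.9 kcal/mol to -1.5 kcal/mol holds four in five of them; the step told here lies inside that range. On a further step of the class take 1.7 kcal/mol off the electronic barrier and keep a margin of 0.2 kcal/mol: that held in at least four of five counted steps. Checked on this step itself: 12.6 kcal/mol from the rule, 12.6 kcal/mol from the calculation, a distance of 0.0 kcal/mol, inside the margin.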